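A: The reaction as drawn is `[C@@]12([C@H](CCC3C[C@@H]4[C:3](C(=O)[C@@H](C4)C=32)=[CH2:4])C(C)(CC[C@@H]1O)C)C.F[C:8](F)F>>[C:8]([CH2:4][C:3]1C([C@H]2C[C@@H]1CC1=C2[C@]2(C)[C@@H](O)CCC([C@H]2CC1)(C)C)=O)(F)(F)F`. The bond to make is C4-C8, and no bond breaks. C4-C3 drops to a single bond.

B: What sits on those atoms?

A: C4 is the methylene end and carries two hydrogens. C3 is joined to the carbonyl carbon and to a ring carbon that bears one hydrogen. C8 is the radical carbon of the reactant, with three fluorines on it. In the product, C3 is the radical carbon.

B: Is the hydroxyl group bonded to any of these three atoms?

A: It is bonded to none of them.

A: What happens here is an attack of a carbon radical on the methylene end of an alkene that bears a carbonyl group.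

B: Then the open questions are about the saddle point. How far apart are C4 and C8 there, and how has C4-C3 changed?

A: The calculation gives C4-C8 measuring 2.50 Å at the saddle and a C4-C3 distance of 1.34 Å at the saddle point. On the reactant side there is a C4-C3 distance of 1.32 Å at the reactant end of the path.

B: And on the product side?

A: There the structure has C4-C8 of length 1.51 Å at the path's product end and a C4-C3 distance of 1.48 Å in the path's last minimum.

B: How large is the barrier, and where does the energy of the step finish?

A: For the energies, the measure is gas-phase free energy (low modes treated after Grimme, at 298 K and 1 atm), from the complex of both partners. The neural network potential OrbMol v2 produced structures and energies. The addition has a 2.9 kcal/mol barrier. Only one starting arrangement and conformer of the partners was followed.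

B: And the balance of the step?

A: The calculation returns a -40.3 kcal/mol reaction energy from start to end of the path. The potential approximates ωB97M-V with def2-TZVPD.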